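`CC[C:9]#[N+:6][N-:5]C.N#C[C:2](C#N)=[CH2:8]`

What happens to this ring closure when the group on C9 is changed from ethyl to trifluoromethyl?

Begin with the ring of atoms in which the bonds change. It has five atoms: C9, N6, N5, C8 and C2. Here is the reaction of the ethyl member with those labels: `CC[C:9]#[N+:6][N-:5]C.N#C[C:2](C#N)=[CH2:8]>>CC[C:9]1=[N:6][N:5](C)[CH2:8][C:2]1(C#N)C#N`. The chain C9, N6, N5 belongs to one molecule and the pair C2, C8 to the other. Two bonds form and close the ring: C9-C2 and N5-C8. C9-N6 drops from a triple to a double bond, C2-C8 drops to a single bond, and C2 ends as a ring carbon carrying both cyano groups.

Now the one change. The ethyl member starts from `CC[C:9]#[N+:6][N-:5]C`, the trifluoromethyl member from `C[N-:5][N+:6]#[C:9]C(F)(F)F`, and both meet the same partner, `C=C(C#N)C#N`. The varied group is bonded directly to C9, an atom that gains a bond in this step. N5, at the other end of the chain, carries its methyl group in both members.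

Let us put the questions plainly. What does the swap do to the barrier? How long are the two new bonds at each transition state? What charge sits on the reacting atoms, and does any of it go with the barrier?

Take the barrier to begin with. The level is ωB97M-V/def2-TZVP//B3LYP-D3(BJ)/def2-SVP in the gas phase and the energies are given in electronic energy, unless something else is named; a barrier is counted from the separated molecules. In the calculation, from the trifluoromethyl member to the ethyl member the barrier in electronic energy above the separated molecules at ωB97M-V/def2-TZVP//B3LYP-D3(BJ)/def2-SVP in the gas phase goes down by 11.7 kcal/mol, from 3.4 kcal/mol to -8.3 kcal/mol.

Now look at the two transition states side by side. A word on terms: by bond order is meant the Wiberg bond order in the IAO basis, by charge the IAO charge, at B3LYP-D3(BJ)/def2-SVP. The transition state is early in both members.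

The changed group sits on C9. The bond to ask about to begin with is C9-C2, the new bond at that atom. In the optimised structures, C9-C2 at the transition state of the ethyl member, 2.64 Å, is longer than that bond at the transition state of the trifluoromethyl member, 2.46 Å. Turn to the new bond at the other end of the ring, N5-C8. At that end, N5-C8 at the transition state of the trifluoromethyl member, 2.16 Å, is longer than that bond at the transition state of the ethyl member, 2.06 Å. How do the two compare inside the ethyl member? At the transition state of the ethyl member, C9-C2 is less advanced than N5-C8.

Now the charges, beginning at the atom that carries the changed group. The charge on C9 at the transition state of the trifluoromethyl member, -0.02 e, is more negative than that at the transition state of the ethyl member, 0.12 e. Its partner in the new bond is C2, and there the charge on C2 at the transition state of the trifluoromethyl member, -0.11 e, is more positive than that at the transition state of the ethyl member, -0.17 e.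

Where does the step end? Both members close to a five-membered ring with the varied group on C9. Over the whole step, the reaction energy in electronic energy between the separate, relaxed molecules of the two sides at ωB97M-V/def2-TZVP//B3LYP-D3(BJ)/def2-SVP in the gas phase for the ethyl member, -67.4 kcal/mol, is lower than that for the trifluoromethyl member, -64.1 kcal/mol. A second pair of barriers stands beside the first: the barrier in electronic energy above the separated molecules at B3LYP-D3(BJ)/def2-SVP in the gas phase for the trifluoromethyl member, -1.3 kcal/mol, is higher than that for the ethyl member, -11.0 kcal/mol.

One reacting atom remains: N5, the partner of C8 in the other new bond. The charge on N5 at the transition state of the trifluoromethyl member, -0.14 e, is more positive than that at the transition state of the ethyl member, -0.20 e. Does the charge on N5 go along with the barrier in this pair?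

In this pair the lower barrier in electronic energy above the separated molecules at ωB97M-V/def2-TZVP//B3LYP-D3(BJ)/def2-SVP in the gas phase goes with the more negative charge on N5 at the transition state.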